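`CCc1cccc([C:7]#[N+:8][S-:4])c1.C[CH:2]=[CH2:6]>>CCc1cccc([C:7]2=[N:8][S:4][C@H:2](C)[CH2:6]2)c1`

`CCc1cccc([C:7]#[N+:8][S-:4])c1.CO[CH:2]=[CH2:6]>>CCc1cccc([C:7]2=[N:8][S:4][C@@H:2](OC)[CH2:6]2)c1`

One class holds both reactions shown: taken from left to right as drawn, either one is a 1,3-dipolar cycloaddition of a nitrile sulfide to an alkene.

Both reactions start from the same aryl nitrile sulfide: a benzene ring with an ethyl group and, meta to it, the chain of C7, N8 and S4. Its partner on the left-hand side is a small alkene with its double bond between C2 and C6, and C6 is a bare methylene end. In the methyl member that alkene is propene; in the methoxy member it is methyl vinyl ether.

The right-hand side of each reaction is a single molecule that carries a new five-membered ring. Going round that ring, the atoms are C7, N8, S4, C2 and C6. Two bonds form, the same ones in both reactions: C7-C6 joins the carbon on the benzene ring to the methylene end, and S4-C2 joins sulfur to the other alkene carbon. C6-C2 drops to a single bond. C7-N8 is drawn as a triple bond on the left-hand side and as a double bond on the right-hand side, and the formal plus on N8 and the formal minus on S4 are gone.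

The one group that changes is the substituent on C2: a methyl group in the methyl member, and in the methoxy member a methoxy group bound through its oxygen. On the left-hand side it sits directly on C2, an alkene carbon whose bonds change. On the right-hand side it sits on that same atom, now the ring carbon bonded to S4 and C6.

Lower means further towards the negative; at 1.0 kcal/mol or less apart, two reaction energies are too close to call; a reaction energy is, for both members, the difference between the separate, relaxed molecules of the two sides, left-hand side subtracted from right-hand side; the reaction energies compared are electronic ones, for the gas phase; the same structures, those optimised at B3LYP-D3(BJ)/def2-SVP, are used at both levels.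

For the reaction energy at B3LYP/def2-SVP the calculation returns -36.5 kcal/mol for the methyl member and -34.5 kcal/mol for the methoxy member: a difference of 2.0 kcal/mol, and the methyl member lies lower.

At B3LYP-D3(BJ)/def2-SVP the reaction energy of the methyl member is -44.7 kcal/mol and that of the methoxy member -42.2 kcal/mol: a difference of 2.5 kcal/mol, and the methyl member lies lower.

Run the methoxy member's reaction forwards and the methyl member's backwards, on paper: the energy of that exchange is the methoxy member's reaction energy less the methyl member's.

The step from B3LYP/def2-SVP to B3LYP-D3(BJ)/def2-SVP changes the reaction energy of the methyl member by -8.2 kcal/mol and that of the methoxy member by -7.7 kcal/mol; the difference between the two changes by 0.5 kcal/mol, from +2.0 kcal/mol to +2.5 kcal/mol.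

In this class, where 1,131 pairs of 621 reactions are counted, the median sizes are 10.1 kcal/mol for the shift of a reaction energy and 0.9 kcal/mol for the change of a difference; in eight pairs out of ten the change stays at 1.9 kcal/mol or less; for the 879 pairs that can be ranked at B3LYP/def2-SVP, the ranking at B3LYP-D3(BJ)/def2-SVP is the same in 792, reversed in 6 and too close to call in 81; this pair is part of that count.

In the case of one more pair from this class, estimate the difference at B3LYP-D3(BJ)/def2-SVP by the one at B3LYP/def2-SVP; eight times out of ten the two lie within 1.9 kcal/mol; in 792 of the 879 ranked pairs the lower member stays the same; one reaction energy alone shifts by 10.1 kcal/mol in the median, at least double the 0.9 kcal/mol of a difference; what is measured is the change of level, not the error of either level.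

Held against that rule, this pair's difference changes by 0.5 kcal/mol, within the rule's 1.9 kcal/mol; the methyl member stays the lower member, at B3LYP/def2-SVP and at B3LYP-D3(BJ)/def2-SVP.

How often such an estimate holds was counted on some computed cases of the class; for further cases it may hold less often.

The reaction energies are better taken from ωB97M-V/def2-TZVP, which on the same geometries gives -52.1 kcal/mol for the methyl member and -50.0 kcal/mol for the methoxy member.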